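Start with the two ends of the chain and what sits on or next to them in `CO[C:1]([CH+]/[CH:2]=[CH:9]/F)=[CH2:7]>>CO[C+:1]1C=[CH:2][C@H:9](F)[CH2:7]1`: the methoxy group stands on C1, right beside the methylene end C7, and the fluorine stands on the other end, C9. As drawn, from left to right, this step is a 4 pi electrocyclic ring closure of a pentadienyl cation. Reading along the reactant, there are five carbons in a row and no ring. C7 carries two hydrogens and is joined by a double bond to C1. C1 has no hydrogen; it carries the methoxy group through its oxygen and is joined by a single bond to the middle carbon of the chain. That middle carbon has no label, bears one hydrogen and holds the formal positive charge as drawn. On its other side it is bonded to C2, which bears one hydrogen and is joined by a double bond to C9. C9 bears one hydrogen and the fluorine, and across that double bond the fluorine is drawn trans to the chain. The changes are these. C7-C9 forms and joins the two ends of the chain. C7-C1 drops to a single bond, and C2-C9 drops to a single bond. No group is lost. The product is a five-membered carbon ring. In it, C9 is a saturated stereocentre bearing the fluorine and one hydrogen, the one carbon-carbon double bond joins C2 to the unlabelled carbon, and the formal positive charge is drawn on C1, the carbon with the methoxy group. Gas phase, electronic energies, barriers from the reactant at its lowest located minimum; the geometries come from B3LYP-D3(BJ)/def2-SVP. The barrier of this step: 10.4 kcal/mol at M06-2X/def2-TZVP; 8.9 kcal/mol at ωB97M-V/def2-TZVP; the move, -1.5 kcal/mol. That move has a median of -1.2 kcal/mol in its class (188 steps computed alike) and runs from -1.7 kcal/mol to -0.8 kcal/mol in eight of ten: this step lies inside that span. Add the class's median to a barrier at M06-2X/def2-TZVP: in eight of ten or more of these steps the sum lay within 0.5 kcal/mol of the barrier at ωB97M-V/def2-TZVP; on a next step of the class allow for as much. For this step the sum is 9.2 kcal/mol and the barrier at ωB97M-V/def2-TZVP 8.9 kcal/mol: 0.3 kcal/mol apart, within the allowance; taken as it is, the barrier at M06-2X/def2-TZVP misses that at ωB97M-V/def2-TZVP by 1.5 kcal/mol; this step is itself among the 188 steps counted.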